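Notes to self on the fragmentation of `[H]/N=C\C(C)C(C)/C=N/[H]`. What the forecaster could see: the drawn structures, the list of bonds that change, and the level and medium asked for. What it could not see: any computed energy, length or bond order.

The structures first, in labelled form: `[H]/N=[CH:5]\[CH:1](C)[CH:6](C)/[CH:2]=[N:8]/[H]>>C[CH:1]=[C:5]=N.C/[CH:6]=[CH:2]\[NH2:8]`. The reactant carries two imine groups joined through two saturated carbons, C1 and C6, and each of these bears a methyl group. H5 is the hydrogen on the imine carbon C5. Going along the chain from H5 through C5, C1, C6 and C2 one arrives at N8, the nitrogen of the other imine group. In this step N8-H5 forms. H5-C5 breaks. C6-C1 breaks, and that cuts the molecule into two pieces, `CC=C=N` and `C/C=C\N`. The reacting atoms close a ring of six atoms at the transition state.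

Now the forecast. The forecaster reasoned that H5 sits on an imine carbon and should therefore be strongly bound and reluctant to leave. It reasoned that this should push the cost above that of an ordinary fragmentation of this type. The forecaster judged the two fragments to be poorer in energy terms than the reactant, and it concluded that the saddle point would lie toward the product side. From that it expected H5 to be past the midpoint of its journey. The forecaster thought that nitrogen binds hydrogen at short range, so the new contact to N8 should already be short while the old one to C5 would be stretched. For the barrier it expected a demanding value.

On to the computed geometry, starting with the hydrogen on the move. In the reactant minimum the optimised structure has H5-C5 measuring 1.10 Å at the reactant end of the path. At the saddle point the same contact appears as H5-C5 measuring 1.52 Å at the transition state. For this distance, the forecast of 1.40 Å for H5-C5 came out 0.12 Å too short, which counts as a hit. On the receiving side the saddle point shows N8-H5 measuring 1.18 Å, to be set against N8-H5 measuring 1.02 Å at the product end of the path. The blind forecast of 1.30 Å for N8-H5 at the transition state came out 0.12 Å too long, which counts as a hit. The carbon skeleton comes next, with C6-C1 measuring 1.56 Å at the reactant end of the path and then C6-C1 measuring 2.18 Å at the transition state.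

How far along is each bond? A convention before anything else: by bond order is meant the Wiberg bond order in the IAO basis, by charge the IAO charge, at B3LYP-D3(BJ)/def2-SVP. In these terms N8-H5 has made 68% of its change in bond order at the transition state, and H5-C5 has made 68% of its change in bond order. For the skeleton, C6-C1 has made 55% of its change in bond order. Over the set, the three forming and breaking bonds have made 64% of their change in bond order on average. The calculation also returns a synchronicity of 0.94 at the transition state, and the path has a single stage. Where the saddle point sits on the path: the blind forecast that the transition state would be late holds: the saddle point is late.

The three bonds that only change order are worth a line as well. At the saddle point I note C1-C5 with a bond order of 1.37 at the transition state, C2-C6 with a bond order of 1.41 and N8-C2 with a bond order of 1.39.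

Finally the energies. Convention for my own later reading: what follows is electronic energy at M06-2X/def2-TZVP on geometries from B3LYP-D3(BJ)/def2-SVP in the gas phase wherever nothing else is named, with each barrier counted from the minimum at the reactant end of the path. The two ends of the path are separated by a reaction energy in electronic energy between the minima at the two ends of the path at M06-2X/def2-TZVP//B3LYP-D3(BJ)/def2-SVP in the gas phase that comes to 22.3 kcal/mol. Two other levels for the height of the saddle point: I have a barrier of 64.8 kcal/mol in electronic energy above the minimum at the reactant end of the path at B3LYP-D3(BJ)/def2-SVP in the gas phase. Then there is a barrier of 74.2 kcal/mol in electronic energy above the minimum at the reactant end of the path at ωB97M-V/def2-TZVP//B3LYP-D3(BJ)/def2-SVP in the gas phase. The value to keep as reference is a barrier of 71.9 kcal/mol in electronic energy above the minimum at the reactant end of the path at M06-2X/def2-TZVP//B3LYP-D3(BJ)/def2-SVP in the gas phase. Against that number, the blind forecast of 46.0 kcal/mol for the barrier in electronic energy above the minimum at the reactant end of the path at M06-2X/def2-TZVP//B3LYP-D3(BJ)/def2-SVP in the gas phase came out 25.9 kcal/mol too low.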